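`c1ccc(O/[CH:7]=[CH:9]/[CH2:5][O:3][C:1]#[N:4])cc1`

One bond has to be made, N4-C7, and one has to be broken, O3-C5, and you can read both off this reaction: `c1ccc(O/[CH:7]=[CH:9]/[CH2:5][O:3][C:1]#[N:4])cc1>>c1ccc(O[C@H:7]([N:4]=[C:1]=[O:3])[CH:9]=[CH2:5])cc1`. As drawn, from left to right, this step is a [3,3]-sigmatropic rearrangement of an allylic cyanate or thiocyanate to an isocyanate or isothiocyanate.

Start on the left. What is the reactant? Its backbone is a chain of three carbons: C7, C9 and C5. C7 carries one hydrogen and the phenoxy group, and a double bond, drawn trans, joins it to C9. C9 carries one hydrogen. C5 is a methylene group, and it holds O3. O3 in turn holds C1, and a triple bond ties C1 to N4, so the cyano group sits on oxygen. Which atom of that group takes the new bond? N4, the terminal atom, which carries nothing else.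

Now read the six reacting atoms in a row: C7, C9, C5, O3, C1, N4. The new bond joins the two ends of that row, and the bond that breaks lies at its middle. At the saddle point the reacting atoms form a ring of six atoms.

Which other bonds change? Four of them. C1-O3 rises to a double bond, and N4-C1 drops to a double bond. C5-C9 rises to a double bond, and C9-C7 drops to a single bond. The phenoxy group takes no part in these changes and stays on C7.

What is new in the product? An isocyanate group now stands on C7, next to a terminal vinyl group. C7 bears four different groups, hydrogen, phenoxy, isocyanate and vinyl, and is drawn as a stereocentre.

B3LYP-D3(BJ)/def2-SVP, gas phase, for energies, geometries and harmonic frequencies alike; in this class one molecule passes through the saddle point, and both barriers count from the reactant at its lowest located minimum. Zero-point energy is what a molecule's vibrations keep at absolute zero; a barrier takes in its change from starting point to saddle point. The barrier goes from 10.2 kcal/mol in electronic energy to 9.0 kcal/mol with zero-point energy: by -1.2 kcal/mol. 168 reactions of the class are counted: their median correction is -0.9 kcal/mol, and four of five run from -1.4 kcal/mol to -0.6 kcal/mol. Taking 0.9 kcal/mol off the electronic barrier of each of these reactions gave the one with zero-point energy to within 0.5 kcal/mol in at least four cases in five: the margin to keep. For this reaction the median correction gives 9.3 kcal/mol, the computed barrier 9.0 kcal/mol: a gap of 0.3 kcal/mol, inside the margin.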